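I start with the drawing: `C[B:8](C)[CH2:1]/[CH:9]=[CH:7]/c1cccc(Cl)c1>>C[B:8](C)[C@H:7](c1cccc(Cl)c1)[CH:9]=[CH2:1]`. On the left, boron carries two methyl groups and sits on C1, a methylene end. C1 is joined to C9, and C9-C7 is drawn double. C7 carries the ring, and the chlorine stands meta to that link. On the right, boron sits on C7, which keeps its ring, and C1 is now the vinyl end. So B8-C7 forms and B8-C1 breaks. C1-C9 rises to a double bond and C9-C7 drops to a single bond. I have the atoms straight.

As drawn, from left to right, this step is a 1,3-borotropic shift of an allylboron compound.

How high is the climb, and where does the step end? The forecaster pictured boron bridging C1 and C7 over a delocalized allyl fragment. The forecaster reasoned that the empty orbital on boron would interact strongly with the allyl system. Partial loss of conjugation with the ring should push the barrier above a plain allyl case, while the delocalization should restrain it. The forecaster reasoned that the product would give up the conjugation between double bond and ring. Boron on the benzylic carbon should repay part of that cost. The forecaster concluded that the step would cost energy overall.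

Now I need numbers. Barriers are counted from the reactant at its lowest located minimum; unless something else is named they are given in electronic energy, in the gas phase, at ωB97M-V/def2-TZVP//B3LYP-D3(BJ)/def2-SVP. I commit to the barrier first. The calculation gives a 13.4 kcal/mol barrier in electronic energy above the reactant at its lowest located minimum at ωB97M-V/def2-TZVP//B3LYP-D3(BJ)/def2-SVP in the gas phase. The blind forecast of 17.0 kcal/mol for the barrier in electronic energy above the reactant at its lowest located minimum at ωB97M-V/def2-TZVP//B3LYP-D3(BJ)/def2-SVP in the gas phase lies 3.6 kcal/mol over the calculated value.

Next I keep the geometries and change the method. On the geometries optimised at B3LYP-D3(BJ)/def2-SVP, the saddle point's and those of the minima on both sides, the barrier in electronic energy above the reactant at its lowest located minimum in the gas phase comes to 16.2 kcal/mol at B3LYP-D3(BJ)/def2-SVP, 16.0 kcal/mol at B3LYP-D3(BJ)/6-31G(d), 11.1 kcal/mol at PBE0-D3(BJ)/def2-SVP and 13.4 kcal/mol at ωB97M-V/def2-TZVP. I set two of these against the geometry's own method. Set against B3LYP-D3(BJ)/def2-SVP, B3LYP-D3(BJ)/6-31G(d)//B3LYP-D3(BJ)/def2-SVP moves the barrier, counted from the reactant at its lowest located minimum, by 0.2 kcal/mol, which counts as about the same, both in electronic energy in the gas phase. Set against B3LYP-D3(BJ)/def2-SVP, PBE0-D3(BJ)/def2-SVP//B3LYP-D3(BJ)/def2-SVP lowers the barrier, counted from the reactant at its lowest located minimum, by 5.1 kcal/mol, both in electronic energy in the gas phase.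

Now I go to the end of the step. The path has a reaction energy of 5.6 kcal/mol in electronic energy between the minima at the two ends of the path at B3LYP-D3(BJ)/def2-SVP in the gas phase. The calculation adds a reaction energy of 3.7 kcal/mol in electronic energy between the minima at the two ends of the path at ωB97M-V/def2-TZVP//B3LYP-D3(BJ)/def2-SVP in the gas phase. I also note a reaction energy of 4.3 kcal/mol in electronic energy between the separate, relaxed molecules of the two sides at ωB97M-V/def2-TZVP//B3LYP-D3(BJ)/def2-SVP in the gas phase. The blind forecast of 5.0 kcal/mol for the reaction energy in electronic energy between the separate, relaxed molecules of the two sides at ωB97M-V/def2-TZVP//B3LYP-D3(BJ)/def2-SVP in the gas phase lies 0.7 kcal/mol over the calculated value and counts as a hit.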